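Student: Which bonds have to be made and broken in `C=C[C:8]#[N+:7][O-:3].C/[CH:2]=[CH:6]/C=O>>C=C[C:8]1=[N:7][O:3][C@@H:6](C=O)[C@@H:2]1C`, and how high is the barrier?

Tutor: Two bonds have to be made, C8-C2 and O3-C6. No bond is broken outright, and no atom leaves either molecule. As drawn, from left to right, this step is a 1,3-dipolar cycloaddition of a nitrile oxide to an alkene.

Take the left side one molecule at a time. The nitrile oxide `C=C[C:8]#[N+:7][O-:3]` holds a chain of three atoms: C8, N7 and O3. C8 is joined to N7 by a triple bond, and N7 is joined to O3 by a single bond. N7 carries the formal positive charge and O3 the formal negative one. C8 also bears a vinyl group, whose carbon-carbon double bond is drawn the same on both sides of the reaction.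

Its partner, the alkene `C/[CH:2]=[CH:6]/C=O`, has the double bond C2-C6, drawn trans. C2 bears a methyl group and one hydrogen. C6 bears a formyl group and one hydrogen, and the carbon-oxygen double bond of that formyl group also stays as drawn.

Now pair up the ends. C8, at one end of the chain, joins the methyl-bearing C2, and O3, at the other end, joins the formyl-bearing C6. C8-N7 then drops to a double bond, and C2-C6 drops to a single bond. The product `C=C[C:8]1=[N:7][O:3][C@@H:6](C=O)[C@@H:2]1C` has a new five-membered ring made of C8, N7, O3, C6 and C2, carries no formal charges, and has stereocentres at C6 and C2.

On geometries from B3LYP-D3(BJ)/def2-SVP throughout: electronic energies in the gas phase, with barriers from the separated molecules. This step's barrier is 17.4 kcal/mol at M06-2X/def2-TZVP and 14.4 kcal/mol at ωB97M-V/def2-TZVP: it moves by -3.0 kcal/mol. Of its class 1,453 steps are computed alike: for them that move has a median of -3.1 kcal/mol, and eight of ten lie between -3.7 kcal/mol and -2.2 kcal/mol: this step lies inside that span. A next step of this class computed alike: its barrier at M06-2X/def2-TZVP plus the class's median, give or take 0.9 kcal/mol, is what to expect at ωB97M-V/def2-TZVP: it held in eight of ten or more of these steps. This step's own sum, 14.3 kcal/mol, misses its barrier at ωB97M-V/def2-TZVP by 0.1 kcal/mol: within the allowance.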